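Which bonds have to change in `C[C:6](=O)[O:3]/[C:4](C)=[CH:1]\[C:8](c1cc(F)cc(F)c1)=[O:9]>>C[C:6](=O)[O:9]/[C:8](c1cc(F)cc(F)c1)=[CH:1]\[C:4](C)=[O:3]`, and how high is the barrier for that change?

The bond to make is O9-C6, and the bond to break is O3-C6. Those are the only two bonds of the step that appear or vanish as drawn, so start with the atom they share. C6 is the carbonyl carbon of the acetyl group, and it keeps its methyl group and its doubly bonded oxygen on both sides of the arrow. What changes for C6 is its partner: it begins on O3 and ends on O9.

Now take the chain between those two oxygens, one atom at a time. In the reactant, O3 is the ester oxygen, joined on its other side to C4. C4 carries a methyl group and a double bond to C1. C1 carries a hydrogen and a single bond to C8. C8 carries the phenyl ring, with its fluorine atoms at the two meta positions, and a double bond to O9. As drawn, O3 and C8 stand cis across the C1-C4 double bond.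

The chain has to change as well. O3 ends as a carbonyl oxygen, and O9 ends as an ester oxygen. C4-O3 rises to a double bond, and C1-C4 drops to a single bond. C8-C1 rises to a double bond, and O9-C8 drops to a single bond. So the two ends of the chain trade roles: the ketone carbon is C8 in the reactant and C4 in the product, and the enol ester sits at C4 in the reactant and at C8 in the product. In the product, O9 and C4 stand cis across the C8-C1 double bond. The methyl group on C4, the hydrogen on C1 and the phenyl ring on C8 all stay where they were.

Each number in a solvent rests on single points at the gas-phase geometries, in electronic energy at B3LYP-D3(BJ)/def2-SVP, and is set against the gas phase; the barrier is counted from the minimum at the reactant end of the path; up to 0.5 kcal/mol counts as about the same. The barrier in question belongs to the passage of C6 from O3 to O9. The calculation finds a barrier of 12.2 kcal/mol in the gas phase. For acetonitrile, the conductor-like model raises the barrier by 0.4 kcal/mol; SMD leaves it unchanged to the tenth of a kcal/mol: both count as about the same as in the gas phase. For toluene, the conductor-like model raises the barrier by 0.2 kcal/mol; SMD lowers it by 0.2 kcal/mol: both count as about the same as in the gas phase. Acetonitrile and toluene leave the barrier about where the other does, 0.2 kcal/mol apart, both in the conductor-like model. By charge is meant the IAO charge. The labelled atoms are C6 of the acetyl group, the oxygens O3 and O9, and the chain carbons C4, C1 and C8; at them O9-C6 forms, O3-C6 breaks, C8-C1 and C4-O3 rise to double bonds, and O9-C8 and C1-C4 drop to single bonds. At the transition state the labelled atoms bear 0.13 e more charge, signs aside, than at the reactant end of the path. Of every 100 steps computed alike whose labelled atoms bear over 0.10 e more charge, signs aside, at the transition state, acetonitrile in the conductor-like model lowers the barrier in 62, leaves it about the same in 21 and raises it in 17: this step is one of the 21 with about the same barrier; in SMD acetonitrile leaves this step's barrier about the same.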